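Take the reaction as drawn: `CC(C)[C:7]1=[CH:6][CH:2]=[CH:3][C@H:5]1[SiH3:1]>>CC(C)[C:7]1=[CH:5][C@H:3]([SiH3:1])[CH:2]=[CH:6]1`. The ring has five carbons on both sides. On the left the silyl group stands on C5, a ring carbon that also bears one hydrogen. One neighbour of C5 is C7, which carries the isopropyl group; the other neighbour is C3, which carries only a hydrogen. On the right the silyl group stands on C3, and the isopropyl group is still on C7, two ring bonds away from the silicon-bearing carbon.

As drawn, from left to right, this step is a [1,5]-sigmatropic shift of a silyl group around a cyclopentadiene ring.

What has to change? Si1-C3 forms and Si1-C5 breaks. In the ring, C5-C7 and C2-C6 each rise to a double bond, while C3-C2 and C6-C7 each drop to a single bond.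

A sceptic now wants to know how high the saddle point between these two structures stands, and whether that question has one answer at all. A barrier is a difference, and a difference means nothing until its two ends and its kind of energy are named. Which energy is being quoted, and from which zero? Unless something else is named, barriers are counted from the reactant at its lowest located minimum and given in electronic energy, in the gas phase, at ωB97M-V/def2-TZVP//B3LYP-D3(BJ)/def2-SVP. On those terms the calculation gives a barrier of 13.2 kcal/mol at ωB97M-V/def2-TZVP//B3LYP-D3(BJ)/def2-SVP in the gas phase, in electronic energy, above the reactant at its lowest located minimum.

That is the bare electronic figure. What does the zero-point energy do to it? With that term included, the step shows a barrier of 12.9 kcal/mol at ωB97M-V/def2-TZVP//B3LYP-D3(BJ)/def2-SVP in the gas phase, in electronic energy with zero-point energy, above the reactant at its lowest located minimum. Does enthalpy tell a different tale? Its figure is a barrier of 12.5 kcal/mol at ωB97M-V/def2-TZVP//B3LYP-D3(BJ)/def2-SVP in the gas phase, in enthalpy, above the reactant at its lowest located minimum.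

What does free energy make of the same saddle point? Its harmonic form yields a barrier of 13.4 kcal/mol at ωB97M-V/def2-TZVP//B3LYP-D3(BJ)/def2-SVP in the gas phase, in free energy (harmonic, 1 atm), above the reactant at its lowest located minimum. How large is the move from electronic to free energy? The barrier, counted from the reactant at its lowest located minimum, moves by 0.2 kcal/mol when free energy (harmonic, 1 atm) takes the place of electronic energy at B3LYP-D3(BJ)/def2-SVP in the gas phase: the two values count as about the same.

Do the low modes need treatment of their own? Handled that way, the step has a barrier of 13.4 kcal/mol at ωB97M-V/def2-TZVP//B3LYP-D3(BJ)/def2-SVP in the gas phase, in free energy (low modes after Grimme, 1 atm), above the reactant at its lowest located minimum.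

One question remains: the reference state. The standard state of the free energy of a dissolved species is the agreed reference concentration at which that free energy is counted. On that footing the harmonic form stands at a barrier of 13.4 kcal/mol at ωB97M-V/def2-TZVP//B3LYP-D3(BJ)/def2-SVP in the gas phase, in free energy (harmonic, 1 M), above the reactant at its lowest located minimum. The low-mode form comes to a barrier of 13.4 kcal/mol at ωB97M-V/def2-TZVP//B3LYP-D3(BJ)/def2-SVP in the gas phase, in free energy (low modes after Grimme, 1 M), above the reactant at its lowest located minimum.

Where does the step lead? The step ends with a -1.4 kcal/mol reaction energy at ωB97M-V/def2-TZVP//B3LYP-D3(BJ)/def2-SVP in the gas phase, in electronic energy, between the minima at the two ends of the path. The path shows a -0.9 kcal/mol reaction energy at B3LYP-D3(BJ)/def2-SVP in the gas phase, in electronic energy, between the minima at the two ends of the path.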